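The structures as drawn are `c1cc(/[CH:11]=[CH:3]/[CH:7]=[CH:2]\[CH:1]=[CH:8]/[CH:5]=[CH2:4])co1>>c1cc([C@@H:11]2[CH2:4]\[CH:5]=[CH:8]/[CH:1]=[CH:2]\[CH:7]=[CH:3]/2)co1`. In the open chain on the left, C11 carries a single hydrogen and a furan ring, bound through a ring carbon that is not next to the oxygen. C4, at the other terminus of the chain, is a bare methylene end with hydrogens alone. The only substituent on the chain thus sits directly on one of the two atoms that must be joined. Four carbon-carbon double bonds alternate along the chain. Reading across the arrow, C4-C11 is the new bond. C4-C5 drops to a single bond, as do C8-C1, C2-C7 and C3-C11, while C5-C8, C1-C2 and C7-C3 each rise to a double bond. The product is a ring of eight carbon atoms that holds three double bonds and bears the furan ring as its only substituent.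

As drawn, from left to right, this step is an 8 pi electrocyclic ring closure of an octatetraene.

The barrier is counted from the lowest conformer of the tetraene; the reactant end of the computed path is a coiled form of the chain that lies above that conformer, so a height counted from that end is smaller and is not the barrier of the reaction.

Three matters are open. How high does the calculation place the saddle point? What becomes of that height in passing from one kind of energy to the next? And where does the step lead?

The setting, unless another is named: electronic energy, ωB97M-V/def2-TZVP//B3LYP-D3(BJ)/def2-SVP, the gas phase, with a barrier measured from the reactant at its lowest located minimum. The starting figure for this saddle point is a barrier of 16.8 kcal/mol at ωB97M-V/def2-TZVP//B3LYP-D3(BJ)/def2-SVP in the gas phase, in electronic energy, above the reactant at its lowest located minimum. Each figure that comes next describes the same saddle point and the same reactant minimum, and only the quantity attached to those two structures differs. The first rung of that ladder is a barrier of 17.4 kcal/mol at ωB97M-V/def2-TZVP//B3LYP-D3(BJ)/def2-SVP in the gas phase, in electronic energy with zero-point energy, above the reactant at its lowest located minimum. The second rung is a barrier of 16.4 kcal/mol at ωB97M-V/def2-TZVP//B3LYP-D3(BJ)/def2-SVP in the gas phase, in enthalpy, above the reactant at its lowest located minimum. On the third rung stands a barrier of 19.5 kcal/mol at ωB97M-V/def2-TZVP//B3LYP-D3(BJ)/def2-SVP in the gas phase, in free energy (harmonic, 1 atm), above the reactant at its lowest located minimum. The treatment of the low modes is the next thing to vary, and it yields a barrier of 18.9 kcal/mol at ωB97M-V/def2-TZVP//B3LYP-D3(BJ)/def2-SVP in the gas phase, in free energy (low modes after Grimme, 1 atm), above the reactant at its lowest located minimum.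

The standard state of a free energy is the reference condition to which that free energy refers, a fixed pressure for a gas or a fixed concentration for a dissolved species. On the molar reference, the harmonic treatment gives a barrier of 19.5 kcal/mol at ωB97M-V/def2-TZVP//B3LYP-D3(BJ)/def2-SVP in the gas phase, in free energy (harmonic, 1 M), above the reactant at its lowest located minimum. The low-mode treatment on that same reference gives a barrier of 18.9 kcal/mol at ωB97M-V/def2-TZVP//B3LYP-D3(BJ)/def2-SVP in the gas phase, in free energy (low modes after Grimme, 1 M), above the reactant at its lowest located minimum. Each of these figures is a correct barrier for this step under its own stated convention, and a barrier quoted for it needs that convention named beside it.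

Where the step leads comes last. The step has a -13.9 kcal/mol reaction energy at B3LYP-D3(BJ)/def2-SVP in the gas phase, in electronic energy, between the minima at the two ends of the path. It also has a -20.1 kcal/mol reaction energy at ωB97M-V/def2-TZVP//B3LYP-D3(BJ)/def2-SVP in the gas phase, in electronic energy, between the minima at the two ends of the path.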